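`O=[N+]([O-])[C:8](=O)[CH2:9][CH2:2][CH3:3]`

Which of the bonds C3-C8, C9-C8 and C2-C3 have to be made, which have to be broken, and what becomes of C9-C2 in `O=[N+]([O-])[C:8](=O)[CH2:9][CH2:2][CH3:3]>>[CH2:9]=[CH2:2].O=[N+]([O-])[C:8](=O)[CH3:3]`?

A carbon-carbon bond forms, two carbon-carbon bonds break and a carbon-carbon single bond becomes a double bond: this pattern the step shares with the other members of its class, steps that start from one molecule, all from two public data sets, all recomputed at one level. The sorting looks at the changing bonds and at which of them share an atom, at nothing beyond in the molecule; the members hold up to 10 non-hydrogen atoms.

What is the starting molecule? It is one open chain of four carbon atoms, running C8, C9, C2, C3. C8 is a carbonyl carbon: it carries a double bond to oxygen and a nitro group bound through nitrogen, drawn with a positive charge on that nitrogen and a negative charge on one of its oxygens. C9 and C2 are methylene carbons, and C3 is the methyl carbon at the other end of the chain.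

Which atoms are joined and which are parted? C3-C8 forms between the two ends of the chain, which have C9 and C2 between them. C9-C8 breaks. C2-C3 breaks. C9-C2 rises to a double bond.

What comes out? Two molecules: ethene, whose double bond joins the methylene carbons C9 and C2, and a smaller carbonyl compound in which C8 now bears the methyl carbon C3.

What do the reacting atoms make at the saddle point? C8, C9, C2 and C3 form a ring of four atoms there.

The two barriers told here count from the minimum at the reactant end of the path; in this class one molecule passes through the saddle point; all at B3LYP-D3(BJ)/def2-SVP in the gas phase, the geometries and harmonic frequencies too.

The zero-point energy is the vibrational energy left at absolute zero; the saddle point's share less the starting point's is added to the electronic barrier.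

This step's barrier is 93.0 kcal/mol in electronic energy and 90.2 kcal/mol with zero-point energy: a correction of -2.8 kcal/mol.

-2.8 kcal/mol is the median correction over 406 of the class's steps, and -3.8 kcal/mol to -2.0 kcal/mol holds four in five of them; the step told here lies inside that range.

An estimate for a further step of the class: its electronic barrier with 2.8 kcal/mol taken off, give or take 1.0 kcal/mol; at least four counted steps in five bear that out.

Checked on this step itself: 90.2 kcal/mol from the rule, 90.2 kcal/mol from the calculation, a distance of 0.0 kcal/mol, inside the margin.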